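Swap one group on the alkyne partner of a ring-forming step: which of the two new bonds does the barrier go with? Let us put the ethoxy member on the board, `CC(=O)[CH:5]=[N+:1]=[N-:8].CCO[C:7]#[CH:3]>>CCO[C:7]1=[CH:3][C@H:5](C(C)=O)[N:1]=[N:8]1`. Here `CC(=O)C=[N+]=[N-]` meets `C#COCC`. The methoxymethyl member keeps the same diazo compound and takes `C#CCOC` as its partner, `CC(=O)[CH:5]=[N+:1]=[N-:8].COC[C:7]#[CH:3]>>COC[C:7]1=[CH:3][C@H:5](C(C)=O)[N:1]=[N:8]1`. In both, C5 bonds to C3 and N8 bonds to C7, and the product carries a five-membered ring made of C7, C3, C5, N1 and N8. The group we vary sits on C7, an atom that gains a bond in this step. In the ethoxy member an oxygen stands directly on C7; in the methoxymethyl member a methylene carbon stands between C7 and the oxygen. That is the whole change.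

We have three things to ask. What happens to the barrier? What happens at each new bond at the transition state? And what charge do we find on the two alkyne carbons there? Let us fix our terms before we write any energy down: unless the sentence names something else, read every energy as electronic energy at ωB97M-V/def2-TZVP on geometries from B3LYP-D3(BJ)/def2-SVP in the gas phase and every barrier as measured from the separated molecules. For this one swap on C7, going from the methoxymethyl member to the ethoxy member raises the barrier in electronic energy above the separated molecules at ωB97M-V/def2-TZVP//B3LYP-D3(BJ)/def2-SVP in the gas phase by 1.4 kcal/mol, from 16.6 kcal/mol to 18.0 kcal/mol.

Now we look inside each transition state, and we agree on one convention there: by bond order is meant the Wiberg bond order in the IAO basis, by charge the IAO charge, at B3LYP-D3(BJ)/def2-SVP. In the calculation, the transition state is early in both members.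

The group sits on C7. The bond we take up next is the one that C7 is making, N8-C7. N8-C7 at the transition state of the ethoxy member, 2.25 Å, is shorter than that bond at the transition state of the methoxymethyl member, 2.29 Å. We walk one atom along the alkyne to C3, the atom that meets C5 in the other new bond. C5-C3 at the transition state of the methoxymethyl member, 2.19 Å, is shorter than that bond at the transition state of the ethoxy member, 2.27 Å.

The charges deserve a look too, at the same two alkyne atoms. At the carbon that carries the group, the charge on C7 at the transition state of the ethoxy member, 0.12 e, is more positive than that at the transition state of the methoxymethyl member, -0.08 e. At its neighbour in the alkyne, the charge on C3 at the transition state of the ethoxy member, -0.34 e, is more negative than that at the transition state of the methoxymethyl member, -0.24 e. On the diazo side, the two members are about the same in the charge on C5 and the charge on N8, all at the transition state.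

Where does each step end? At the ring, the calculation finds that the reaction energy in electronic energy between the separate, relaxed molecules of the two sides at ωB97M-V/def2-TZVP//B3LYP-D3(BJ)/def2-SVP in the gas phase for the ethoxy member, -59.4 kcal/mol, is lower than that for the methoxymethyl member, -50.2 kcal/mol. Beside the barriers we began with, the calculation holds a second pair: the barrier in electronic energy above the separated molecules at B3LYP-D3(BJ)/def2-SVP in the gas phase for the methoxymethyl member, 13.0 kcal/mol, is lower than that for the ethoxy member, 14.9 kcal/mol.

Which of the two new bond distances goes with the barrier in this pair?

In this pair the lower barrier in electronic energy above the separated molecules at ωB97M-V/def2-TZVP//B3LYP-D3(BJ)/def2-SVP in the gas phase goes with the shorter C5-C3 distance at the transition state.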